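In `CS(=O)(=O)/[CH:6]=[CH:1]/C` the two alkene carbons carry different groups: C6 bears the methylsulfonyl group, C1 bears the methyl group, and each has one hydrogen. In `[N-:5]=[N+:7]=[O:8]` the chain runs from N5 through N7 to O8, with the negative formal charge drawn on N5 and the positive one on N7. The step as drawn is `[N-:5]=[N+:7]=[O:8].CS(=O)(=O)/[CH:6]=[CH:1]/C>>CS(=O)(=O)[C@@H:6]1[O:8][N:7]=[N:5][C@H:1]1C`. The step drawn here, read from left to right, is a 1,3-dipolar cycloaddition of nitrous oxide to an alkene.

Which atoms join? O8 bonds to the carbon with the sulfonyl group, and N5 bonds to the carbon with the methyl group. Two bonds form, O8-C6 and N5-C1. As drawn, C6-C1 drops to a single bond, and O8-N7 drops to a single bond. The product is a five-membered ring of C6, O8, N7, N5 and C1, neutral as drawn, with the sulfonyl group on C6 and the methyl group on C1.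

What does the saddle point look like, and where was it found? There the reacting atoms form a ring of five atoms. The saddle point and the minima on both sides were optimised at B3LYP-D3(BJ)/def2-SVP in the gas phase. Every other level here is a single point on those structures. What is open can be put as questions. How high is the barrier at each level? What is the reaction energy at each? How far does each barrier stand from the one at the geometry's own level?

The reference comes next. The setting, unless another is named: electronic energy, B3LYP-D3(BJ)/def2-SVP, the gas phase, with a barrier measured from the separated molecules. For this step the calculation finds a 24.8 kcal/mol barrier at B3LYP-D3(BJ)/def2-SVP in the gas phase, in electronic energy, above the separated molecules.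

What do the other two levels give for this saddle point, on the structures already optimised? One single point yields a 27.9 kcal/mol barrier at M06-2X/6-31G(d)//B3LYP-D3(BJ)/def2-SVP in the gas phase, in electronic energy, above the separated molecules. The other single point yields a 34.0 kcal/mol barrier at ωB97X-D/def2-TZVP//B3LYP-D3(BJ)/def2-SVP in the gas phase, in electronic energy, above the separated molecules.

And what separates the two sides of the step, taken as relaxed molecules? The geometry's own level returns a reaction energy of -9.2 kcal/mol at B3LYP-D3(BJ)/def2-SVP in the gas phase, in electronic energy, between the separate, relaxed molecules of the two sides. One single point returns a reaction energy of -17.3 kcal/mol at M06-2X/6-31G(d)//B3LYP-D3(BJ)/def2-SVP in the gas phase, in electronic energy, between the separate, relaxed molecules of the two sides. The other single point returns a reaction energy of -7.1 kcal/mol at ωB97X-D/def2-TZVP//B3LYP-D3(BJ)/def2-SVP in the gas phase, in electronic energy, between the separate, relaxed molecules of the two sides.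

How far, then, does each barrier stand from the geometry's own level? Taking the levels in the same order, from B3LYP-D3(BJ)/def2-SVP to M06-2X/6-31G(d)//B3LYP-D3(BJ)/def2-SVP the barrier, counted from the separated molecules, rises by 3.1 kcal/mol; both barriers are in electronic energy in the gas phase. For the remaining level, from B3LYP-D3(BJ)/def2-SVP to ωB97X-D/def2-TZVP//B3LYP-D3(BJ)/def2-SVP the barrier, counted from the separated molecules, rises by 9.2 kcal/mol; both barriers are in electronic energy in the gas phase.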